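`C[C@H:7]1[CH:5]=[C:3](C=O)[CH2:4][C:9]1=[O:2]>>C/[CH:7]=[CH:5]/[C:3](C=O)=[CH2:4].[C-:9]#[O+:2]`

`C[C@H:7]1[CH:5]=[C:3](c2cccc(F)c2)[CH2:4][C:9]1=[O:2]>>C/[CH:7]=[CH:5]/[C:3](c1cccc(F)c1)=[CH2:4].[C-:9]#[O+:2]`

As drawn, from left to right, either reaction is a cheletropic loss of carbon monoxide from a cyclic ketone to a diene.

Same in both: a five-membered ring, running C9, C4, C3, C5, C7 and back to C9. C9 is the ketone carbon and carries O2, C4 is a methylene, C7 carries a methyl group and is the one stereocentre, and C3 and C5 share the ring double bond. The two bonds that break are C7-C9 and C4-C9, so C9 leaves the ring with O2 as carbon monoxide. No bond forms between atoms that were apart. C7-C5 rises to a double bond, C3-C4 rises to a double bond, C9-O2 rises to a triple bond, and C5-C3 drops to a single bond. What remains is an open-chain diene from C7 to C4, with a methyl end at C7, a methylene end at C4 and a trans double bond at C7-C5.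

The one change is the group on C3. The formyl member has a formyl group there; the 3-fluorophenyl member has a 3-fluorophenyl group. C3 loses no bond to a neighbour and gains none, but both its ring bonds change order. It stands next to C4 and C5, two bonds from C9, and its group stays on it in the diene.

At 1.0 kcal/mol or less a gap counts as too close to call; the barriers are told in electronic energy, all of them at B3LYP-D3(BJ)/def2-SVP; for either member a barrier is the height above the reactant at its lowest located minimum; both media are asked on one set of geometries, optimised in the gas phase.

For the formyl member the barrier in the gas phase is 49.6 kcal/mol, for the 3-fluorophenyl member it is 52.9 kcal/mol; the gap is 3.3 kcal/mol, and the lower barrier is the formyl member's.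

The barriers in a conductor-like polarizable continuum model of acetonitrile are 51.4 kcal/mol for the formyl member and 55.0 kcal/mol for the 3-fluorophenyl member, a gap of 3.6 kcal/mol with the formyl member as the lower.

The barriers move by +1.8 kcal/mol for the formyl member and by +2.1 kcal/mol for the 3-fluorophenyl member between the gas phase and the conductor-like model of acetonitrile; the gap between the two, counted as the 3-fluorophenyl member's barrier less the formyl member's, changes from +3.3 kcal/mol to +3.6 kcal/mol, by 0.3 kcal/mol.

Among 320 counted pairs that 264 reactions of the class form, by size, the median move is 2.0 kcal/mol for a barrier and 0.3 kcal/mol for a gap, and eight gaps of ten move by 0.6 kcal/mol or less; 131 of the pairs have a gap that is called in the gas phase: in the conductor-like model of acetonitrile the order is kept in 116 of these, turned round in none and too close to call in 15; this pair is one of those counted.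

Should a further pair of this class come up, the gap in the conductor-like model of acetonitrile is usually found within 0.6 kcal/mol of the gap in the gas phase; a barrier by itself moves by 2.0 kcal/mol in the median, at least twice as far as a gap (0.3 kcal/mol); none of these numbers says how accurate the continuum model is.

With 0.3 kcal/mol, the move of this pair's gap lies within the 0.6 kcal/mol that eight of ten keep; the pair's order holds: the formyl member has the lower barrier in the gas phase and in the conductor-like model of acetonitrile.

How often such an estimate holds was counted on some computed cases of the class; for further cases it may hold less often.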